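The groups around the reacting atoms can be read straight off the drawing: `O=S(=O)(C(C)(C)CC[OH:4])c1c(O)c(NC(N[C@@H]2C(Cl)=CCC2)=O)ccc1Cl.[n+:8]1([C:3](=O)C(C)C)ccc(cc1)N1CCCC1.[O-:7][C:6](C(C)C)=O>>[C@H]1(NC(=O)Nc2c(c(c(cc2)Cl)S(=O)(C(C)(C)CC[O:4][C:3](=O)C(C)C)=O)O)CCC=C1Cl.[OH:7][C:6](C(C)C)=O.c1[n:8]ccc(N2CCCC2)c1`. C3 is a carbonyl carbon that carries an isopropyl group, and it is bonded to N8, the positively charged nitrogen of a pyridine ring. That ring has a pyrrolidine ring on the carbon opposite N8. O4 is the oxygen of a primary alcohol, and H4 sits on it. Two methylene groups separate O4 from a quaternary carbon that bears two methyl groups and a sulfone. O7 is the negatively charged oxygen of the isobutyrate, and C6 is its carboxylate carbon.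

The new bonds are O4-C3 and H4-O7, and the bonds that must break are C3-N8 and O4-H4. In the products, C3 belongs to an ester, the former H4 sits on O7 of a carboxylic acid, and N8 is the nitrogen of a neutral pyridine ring. As drawn, the step is an acyl transfer from an acyl pyridinium ion to an alcohol, with a carboxylate taking the proton.

The forecaster reasoned that the pyrrolidine ring would push charge into the pyridinium ring and make C3 less electrophilic. It reasoned that the primary alcohol could reach C3 with ease. The forecaster expected the isobutyrate to take up H4 just as O4 approached C3. That proton transfer should make O4 strongly nucleophilic. The forecaster argued that the carbonyl would have to pyramidalise and the three partners would have to reach an ordered arrangement. The barrier should be low beside that of an uncatalysed acylation and should stay clear of negligible. The forecaster expected the strong basicity of the carboxylate in the gas phase to stretch O4-H4 considerably. It expected O4-C3 to remain long beside a finished bond with C3 partly tetrahedral.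

Now the structures themselves. The reactant side has O4-H4 measuring 1.00 Å at the path's start and a C3-N8 distance of 1.46 Å at the reactant end of the path. The computed saddle point shows lengths of 2.00 Å for O4-C3 and 1.11 Å for H4-O7 and 1.52 Å for C3-N8 and 1.32 Å for O4-H4. For the carbon-oxygen contact at C3, the forecast of 1.75 Å for O4-C3 is 0.25 Å shorter than the calculated value. The forecast of 1.20 Å for O4-H4 is 0.12 Å shorter than the calculated value. The product side has an O4-C3 length of 1.37 Å at the product end of the path and an H4-O7 distance of 0.98 Å at the path's product end.

How far has each bond changed? The bond orders are Wiberg's, from GFN2-xTB. The calculation yields O4-C3 with a bond order of 0.31 at the saddle and O4-H4 with a bond order of 0.28. Beside these stand H4-O7 with a bond order of 0.55 and C3-N8 with a bond order of 0.83. On the isobutyrate sits C6-O7 with a bond order of 1.26.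

How high is the climb to this structure? Both energies and geometries come from the neural network potential OrbMol v2. The potential aims to copy ωB97M-V with def2-TZVPD. Electronic energies were corrected by a small network trained on like steps at the potential's target DFT level. Gas-phase electronic energy is meant, measured from the starting minimum; in that minimum the molecules lie together as a single complex. The climb comes out as an 11.4 kcal/mol barrier. The blind forecast of 11.0 kcal/mol for the barrier lies 0.4 kcal/mol under the calculated value. The step finishes with an energy change of -14.6 kcal/mol, between the path's two minima, with the products together as one complex. One conformer and arrangement of the partners was followed, and a lower one is not ruled out. Zero-point energy is not part of the electronic energies, and a hydrogen moves in this step. At the end of this path the pyridine has left the carbon; a shallow tetrahedral adduct on the way is not ruled out at the reference level.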